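What can be read off the drawings before any energy is asked for? In `Fc1ccccc1[C:9]#[N+:1][O-:3]` the carbon C9 carries a phenyl ring with a fluorine next to the point of attachment, and it is joined through N1 to the oxygen O3, which bears the formal negative charge. In `CC/[CH:2]=[CH:5]/C=O` the alkene carbon C2 carries an ethyl group and its neighbour C5 carries the formyl group. C9-C2 forms and O3-C5 forms, and the product `CC[C@H]1C(c2ccccc2F)=NO[C@@H]1C=O` holds a five-membered ring. At the saddle point the reacting atoms form a ring of five atoms, and the shape is s-cis.

How high should the climb be? The forecaster reasoned that both new bonds would form in a single step while still long. It thought that the aryl ring should stabilise the dipole and leave the approach open. The fluorine and the ethyl group were expected to add some resistance, and the s-cis form of the enal was expected to cost something against the s-trans form. For the reaction energy the forecaster argued that two new single bonds should outweigh the pi bonding given up, and it thought that the lost conjugation of the formyl group with the alkene would take a bit away.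

A barrier means nothing until its convention is fixed: barriers are counted from the separated molecules; unless something else is named they are given in electronic energy, in the gas phase, at ωB97M-V/def2-TZVP//B3LYP-D3(BJ)/def2-SVP. With that settled, the saddle point has a barrier in electronic energy above the separated molecules at ωB97M-V/def2-TZVP//B3LYP-D3(BJ)/def2-SVP in the gas phase that comes to 13.1 kcal/mol. The blind forecast of 14.0 kcal/mol for the barrier in electronic energy above the separated molecules at ωB97M-V/def2-TZVP//B3LYP-D3(BJ)/def2-SVP in the gas phase was 0.9 kcal/mol too high, which counts as a hit. On the other side of the hill lies a reaction energy of -45.9 kcal/mol in electronic energy between the separate, relaxed molecules of the two sides at ωB97M-V/def2-TZVP//B3LYP-D3(BJ)/def2-SVP in the gas phase. As to that quantity, the blind forecast of -46.0 kcal/mol for the reaction energy in electronic energy between the separate, relaxed molecules of the two sides at ωB97M-V/def2-TZVP//B3LYP-D3(BJ)/def2-SVP in the gas phase was 0.1 kcal/mol too low, which counts as a hit.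

Which kind of energy is meant? As for vibration at rest, going from electronic energy to electronic energy with zero-point energy at B3LYP-D3(BJ)/def2-SVP in the gas phase moves the barrier, counted from the separated molecules, by 0.8 kcal/mol, which counts as about the same. For the thermal step, going from electronic energy to enthalpy at B3LYP-D3(BJ)/def2-SVP in the gas phase moves the barrier, counted from the separated molecules, by 0.5 kcal/mol, which counts as about the same. The free energy of activation is the difference in free energy between the transition state and the chosen starting point, with thermal and entropic terms included. In its harmonic form, going from electronic energy to free energy (harmonic, 1 atm) at B3LYP-D3(BJ)/def2-SVP in the gas phase raises the barrier, counted from the separated molecules, by 13.3 kcal/mol. Treating the soft vibrations differently, the calculation arrives at a barrier in free energy (low modes after Grimme, 1 atm) above the separated molecules at ωB97M-V/def2-TZVP//B3LYP-D3(BJ)/def2-SVP in the gas phase that comes to 27.7 kcal/mol. What does the standard state do to it? The answer is a barrier in free energy (low modes after Grimme, 1 M) above the separated molecules at ωB97M-V/def2-TZVP//B3LYP-D3(BJ)/def2-SVP in the gas phase that comes to 25.8 kcal/mol.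

From where is the count taken? The two partners can form a complex, and from there the same saddle point shows a barrier in electronic energy above the complex of the two partners at ωB97M-V/def2-TZVP//B3LYP-D3(BJ)/def2-SVP in the gas phase that comes to 18.4 kcal/mol.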